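How high is the barrier to turning the amide bond in each of these molecules? The source of both geometries and energies is OrbMol v2, which is a neural network potential. The estimate starts from the drawings. The first is case A, `c1c(ccc(c1)Br)-c1csc(n1)N1CCC([C:5](=[O:2])[N:4]2[CH2:3]CNC[CH2:1]2)CC1`: a para-bromophenyl ring sits on a thiazole, the thiazole carbon between sulfur and nitrogen carries the nitrogen of a piperidine, and the piperidine carbon opposite that nitrogen carries the carbonyl carbon C5. C5 holds O2 and N4, a nitrogen of a piperazine whose other nitrogen bears a hydrogen. The second is case B, `[C:9]([N:6]1[CH2:7][C@@H]2c3c(OC)c(c(OC)cc3CC[C@H:10]1c1cc(O)c(OC)cc21)OC)(C)=[O:8]`: a bridged framework holds two benzene rings, one with three methoxy groups, the other with a methoxy and a hydroxy group, and its ring nitrogen N6 carries an acetyl group, made of C9, O8 and a methyl.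

Each shows a rotation about the carbon-nitrogen bond in a tertiary amide. At the moving part both drawings show a carbonyl carbon bonded to a nitrogen that holds two ring carbons. They part in the neighbours. On N4 stand the methylene carbons C1 and C3, both in the piperazine, and C5 carries a ring carbon of the piperidine. On N6 stand the methylene C7 and C10, a ring methine bonded to a benzene ring, and C9 carries a methyl. The molecules differ in more than the groups beside the axis. Case A strings its rings in a line, whereas case B folds its rings into a single bridged framework.

What does the turn do to each molecule? The side of O2 of case A is held by C3 in the starting form and by C1 in the final form. C5-N4 of case A is 1.36 Å in the starting form, 1.44 Å at the top of the barrier and 1.36 Å in the final form. The same turn in case B exchanges unlike neighbours, a methylene and a methine. C10 and C7 of case B trade places: C10 is on the side of O8 in the starting form, C7 in the final form. In the starting form C9-N6 of case B is 1.36 Å, at the top of the barrier 1.44 Å, in the final form 1.36 Å.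

The measure is gas-phase electronic energy, from the starting minimum. On this scale the calculation gives a 14.8 kcal/mol barrier for case A alongside a barrier of 22.7 kcal/mol for case B. Each barrier comes from one starting conformer only. End minus start of case A is 0.8 kcal/mol, too little to call one the lower. C3 and C1 of case A are alike in the drawing, so any gap between the ends comes from the shape of the rest. The potential was built to copy ωB97M-V with def2-TZVPD. The second minimum of case B sits 1.8 kcal/mol above the first. Each molecule has a single located saddle point here, and others may exist. The final comparison sets an acetyl group on a bridged nitrogen with a methine neighbour beside a piperazine nitrogen with methylene neighbours. The barrier of case B is 7.9 kcal/mol higher than that of case A.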